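`CCC[C:9](=O)[O:5]/[C:2](C)=[N:7]/CC>>CCC[C:9](=O)[N:7](CC)[C:2](C)=[O:5]`

`CC/[N:7]=[C:2](\C)[O:5][C:9](=O)C#N>>CC[N:7]([C:2](C)=[O:5])[C:9](=O)C#N`

Each of the two reactions drawn here, read from left to right, is a Mumm rearrangement.

The two structures differ at one position only: the group on C9 is an unbranched three-carbon chain in the propyl member and a carbon triply bonded to nitrogen in the cyano member. The remaining atoms are common to both reactants. C9 is a carbonyl carbon, and a single bond joins it to O5. O5 is joined in turn to C2, which carries a methyl group and stands double-bonded to N7, and N7 carries an ethyl group. Each reactant is thus an open chain in which O5 links the carbonyl carbon C9 to the imine carbon C2. In both reactions N7-C9 forms and O5-C9 breaks, so the acyl unit built on C9 passes from oxygen to nitrogen. In the same step, C2-N7 drops to a single bond and C2-O5 rises to a double bond. The changed group is bonded directly to C9, the atom that gains the bond to N7 and loses the bond to O5. Each product is an imide: N7 bears the ethyl group and two carbonyl carbons, namely C2, with its methyl group, and C9, with the propyl or cyano group.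

Electronic energy and the level B3LYP-D3(BJ)/def2-SVP apply to every barrier here; no structure is optimised anew in the solvent model: the geometries are the gas-phase ones; either member's barrier starts from the reactant at its lowest located minimum; no lower barrier is named where the two lie within 1.0 kcal/mol.

In the gas phase the barrier is 18.1 kcal/mol for the propyl member and 16.0 kcal/mol for the cyano member; the gap is 2.1 kcal/mol, and the lower barrier is the cyano member's.

In a conductor-like polarizable continuum model of acetonitrile one finds a barrier of 16.8 kcal/mol for the propyl member and of 12.6 kcal/mol for the cyano member; the cyano member's is the lower by 4.2 kcal/mol.

Going from the gas phase to the conductor-like model of acetonitrile, the barrier of the propyl member moves by -1.3 kcal/mol, that of the cyano member by -3.4 kcal/mol; with its sign, as the cyano member's barrier less the propyl member's, the gap reads -2.1 kcal/mol and then -4.2 kcal/mol: a move of 2.1 kcal/mol.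

With 141 pairs of 117 reactions of this class counted, the same change of medium moves a barrier by 0.7 kcal/mol in the median and a pair's gap by 0.5 kcal/mol, sizes without sign; eight of ten gaps move by 1.1 kcal/mol or less; where the gap is called in the gas phase, in 74 pairs, the order holds in the conductor-like model of acetonitrile in 55, turns in none and is too close to call in 19; the count takes in this pair too.

As for a further pair of this class, the gap in the conductor-like model of acetonitrile is usually found within 1.1 kcal/mol of the gap in the gas phase; a barrier by itself moves by 0.7 kcal/mol in the median, more than a gap (0.5 kcal/mol) but less than twice as far; what is counted is what the change of medium does to a pair's gap, not the error of the continuum model.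

Here the gap moves by 2.1 kcal/mol, which is beyond the allowance of 1.1 kcal/mol; the order of the two holds, with the cyano member the lower in the gas phase as in the conductor-like model of acetonitrile.

How often such an estimate holds was counted on some computed cases of the class; for further cases it may hold less often.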